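The bonds to be made and broken are named by the atom labels of `COC(=O)[C:9]1=[CH:7][C@H:8]2[C@@H](SC)C[C@@H:6]1[O:5][C:4]2=O>>COC(=O)[C:9]1=[CH:6]C[C@H](SC)[CH:8]=[CH:7]1.O=[C:4]=[O:5]`. The step drawn here, read from left to right, is a retro-Diels-Alder loss of carbon dioxide from the bicyclic adduct of a 2-pyrone and an alkene. Two bonds break, C8-C4 and C6-O5. No pair of atoms that is unbonded in the reactant becomes bonded on the product side; what is new there lies in the bond orders. C8-C7 rises to a double bond, C9-C6 rises to a double bond, and C7-C9 drops to a single bond. O5-C4 also rises to a double bond. The reactant is a bicyclic lactone: a six-membered carbon ring spanned by a bridge of two atoms, one oxygen and one carbonyl carbon. The bridge runs from C6 through O5 and C4 to C8, and C4 also carries the carbonyl oxygen. C6 and C8 each bear one hydrogen. C9 carries the methyl ester group, and C7, which bears one hydrogen, is joined to it by the double bond of the reactant. C8 is bonded to the ring carbon that bears the methylthio group, and C6 is bonded to the ring methylene. The organic product is a six-membered carbon ring with two double bonds, a methyl ester group and a methylthio group; C7-C9 links its two double bonds. The second product is carbon dioxide, made up of C4, O5 and the carbonyl oxygen. Electronic energies in the gas phase are used throughout; only the level of the energy changes: the geometries are those of B3LYP-D3(BJ)/def2-SVP; reaction energies are differences between the separate, relaxed molecules of the two sides. From M06-2X/def2-TZVP to ωB97M-V/def2-TZVP this step's reaction energy goes from -5.4 kcal/mol to -3.2 kcal/mol; the shift is +2.2 kcal/mol. Within the class, over 384 counted steps, the shift has its median at +1.8 kcal/mol; +1.4 kcal/mol to +2.4 kcal/mol holds eight of ten; this step is among those counted and lies inside that span. With a further step of this class in hand, add 1.8 kcal/mol to the value at M06-2X/def2-TZVP, and the result estimates its reaction energy at ωB97M-V/def2-TZVP, give or take 0.6 kcal/mol (how far the span above reaches from its median); what the margin covers is the shift's spread among the counted steps, not the error of either level. For this step the rule yields -5.4 kcal/mol plus 1.8 kcal/mol, that is -3.6 kcal/mol; the calculation at ωB97M-V/def2-TZVP has -3.2 kcal/mol; 0.4 kcal/mol apart, inside the margin.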